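`O=c1o[cH:2][cH:3][cH:4][cH:6]1.C1CC1[CH:5]=[CH2:7]>>O=C1O[C@H:2]2[CH:3]=[CH:4][C@@H:6]1[CH2:7][C@H:5]2C1CC1`

`O=c1o[cH:2][cH:3][cH:4][cH:6]1.Clc1cccc([CH:5]=[CH2:7])c1>>O=C1O[C@H:2]2[CH:3]=[CH:4][C@@H:6]1[CH2:7][C@H:5]2c1cccc(Cl)c1`

Taken from left to right as drawn, the one reaction is a Diels-Alder reaction of a 2-pyrone with an alkene and so is the other.

The left-hand side of the cyclopropyl member and of the 3-chlorophenyl member holds the same cyclic ester: a ring of the ring oxygen, the carbonyl carbon, C2, C3, C4 and C6, with C2 bonded to the ring oxygen and C6 to the carbonyl carbon. Beside it stands an alkene with a double bond between C5 and C7; C7 is a terminal methylene carbon, and C5 carries the group that varies. The right-hand side of each reaction is one molecule. Two bonds form, C6-C7 and C2-C5. No pair of atoms bonded on the left-hand side is drawn apart on the right-hand side. C7-C5 drops to a single bond, as do C3-C2 and C6-C4, and C4-C3 rises to a double bond. C2 and C6 are then joined by three bridges of two atoms each: C3 and C4; C5 and C7; the ring oxygen and the carbonyl carbon.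

The one group changed is the group on C5. In the cyclopropyl member it is a cyclopropyl ring; in the 3-chlorophenyl member it is a benzene ring with a chlorine on a ring carbon two bonds from the carbon attached to C5. On both sides of each reaction the group sits directly on C5, an atom of the new bond C2-C5.

Lower means more negative or less positive, and a lower member is named only where the two differ by more than 1.0 kcal/mol; for both members the reaction energy is taken between the separate, relaxed molecules of the two sides, right-hand side less left-hand side; only the kind of energy changes; level and medium stay B3LYP-D3(BJ)/def2-SVP and the gas phase; structures are not part of the comparison: reactants and products are those of B3LYP-D3(BJ)/def2-SVP, and so are the harmonic frequencies; each free energy is that of ideal gases at 1 atm and 298.15 K; two molecules end as one in both reactions: translation and rotation are given up for vibration, a loss of entropy that the free energy counts and the electronic energy does not. In electronic energy the reaction energy of the cyclopropyl member is -25.5 kcal/mol and that of the 3-chlorophenyl member -23.3 kcal/mol; the two differ by 2.2 kcal/mol, with the cyclopropyl member the lower. The cyclopropyl member's reaction energy in free energy amounts to -7.0 kcal/mol, the 3-chlorophenyl member's to -4.6 kcal/mol; the difference comes to 2.4 kcal/mol, and the lower value belongs to the cyclopropyl member. The 3-chlorophenyl member's reaction energy less the cyclopropyl member's equals the energy of an exchange on paper, in which the 3-chlorophenyl member's reaction runs forwards and the cyclopropyl member's backwards. Between electronic energy and free energy the shifts in reaction energy are +18.5 kcal/mol for the cyclopropyl member, +18.7 kcal/mol for the 3-chlorophenyl member; the difference was +2.2 kcal/mol and becomes +2.4 kcal/mol: a change of 0.2 kcal/mol. In this class, where 178 pairs of 125 reactions are counted, the median shift of a reaction energy is 18.7 kcal/mol in size, the median change of a difference 0.3 kcal/mol; eight in ten differences change by 0.7 kcal/mol or less; of 124 pairs with a lower member in electronic energy, that member is still the lower in free energy in 109, the other one in none, and the call is too close in 15; this pair was itself counted. In the case of one more pair from this class, take the difference in free energy to be its value in electronic energy: within 0.7 kcal/mol of that value eight times out of ten; in 109 of the 124 ranked pairs the lower member stays the same; for a single reaction energy the median shift is 18.7 kcal/mol, two times the difference's 0.3 kcal/mol or more; the 0.7 kcal/mol reflects how the differences scatter, not how accurate the harmonic treatment is. The rule, applied to this pair, misses by 0.2 kcal/mol, within the 0.7 kcal/mol allowed; in electronic energy as in free energy, the lower reaction energy belongs to the cyclopropyl member.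

How often such an estimate holds was counted on some computed cases of the class; for further cases it may hold less often.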